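`CC[S@@:2]([CH2:1][CH3:4])=[N:7]C(=O)c1cccc(Cl)c1`

How high is the barrier of this step, given that one saddle point can be quoted as several different numbers?

Let us start from the drawing. Sulfur S2 carries two ethyl groups and a double bond to N7, and N7 carries a carbonyl group with a chlorophenyl ring on it. C1 is the methylene carbon bound to S2, C4 is the methyl carbon next to it, and H4 sits on C4. The step as drawn is `CC[S@@:2]([CH2:1][CH3:4])=[N:7]C(=O)c1cccc(Cl)c1>>[CH2:4]=[CH2:1].CC[S:2][NH:7]C(=O)c1cccc(Cl)c1`. Across it the H4-N7 bond forms, the H4-C4 bond breaks, the C1-S2 bond breaks, S2-N7 drops to a single bond, and C4-C1 rises to a double bond. The step drawn here, read from left to right, is a syn elimination of a sulfilimine over five centres, the nitrogen taking the beta hydrogen, giving an alkene and a sulfenamide.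

What would one expect from these structures? The forecaster reasoned that N7 would act as a good internal base on a highly polarized sulfur-nitrogen bond. It expected the acyl group on N7 to delocalize some of that charge and to make the barrier somewhat higher. The plain ethyl chain should leave the beta hydrogen unactivated, and the ethylene formed should gain no stabilization from substituents. The forecaster concluded that the barrier would be typical of a cyclic elimination at sulfur and pushed up a little by that acyl group. For the overall balance, the forecaster reasoned that the broken carbon-sulfur and carbon-hydrogen bonds would roughly balance the new carbon-carbon pi bond and nitrogen-hydrogen bond. It expected the electronic energy change to be slightly downhill.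

Now for the numbers. Here the level is ωB97M-V/def2-TZVP//B3LYP-D3(BJ)/def2-SVP in the gas phase, energies are told in electronic energy and a barrier is measured from the reactant at its lowest located minimum, save where something else is named. The calculation gives a barrier of 36.9 kcal/mol at ωB97M-V/def2-TZVP//B3LYP-D3(BJ)/def2-SVP in the gas phase, in electronic energy, above the reactant at its lowest located minimum. The blind forecast of 26.0 kcal/mol for the barrier in electronic energy above the reactant at its lowest located minimum at ωB97M-V/def2-TZVP//B3LYP-D3(BJ)/def2-SVP in the gas phase turned out 10.9 kcal/mol too low.

That is the bare electronic figure, and other kinds of energy can be quoted for the same saddle point. The first move away from it brings a barrier of 33.0 kcal/mol at ωB97M-V/def2-TZVP//B3LYP-D3(BJ)/def2-SVP in the gas phase, in electronic energy with zero-point energy, above the reactant at its lowest located minimum. The enthalpy of activation is the difference in enthalpy between the saddle point and the reactant, with zero-point and thermal energy included and no entropy term. Next comes a barrier of 32.8 kcal/mol at ωB97M-V/def2-TZVP//B3LYP-D3(BJ)/def2-SVP in the gas phase, in enthalpy, above the reactant at its lowest located minimum. Free energy then enters as a barrier of 33.3 kcal/mol at ωB97M-V/def2-TZVP//B3LYP-D3(BJ)/def2-SVP in the gas phase, in free energy (harmonic, 1 atm), above the reactant at its lowest located minimum, and the other standard state shows a barrier of 33.3 kcal/mol at ωB97M-V/def2-TZVP//B3LYP-D3(BJ)/def2-SVP in the gas phase, in free energy (harmonic, 1 M), above the reactant at its lowest located minimum. A separate treatment of the low modes gives a barrier of 33.3 kcal/mol at ωB97M-V/def2-TZVP//B3LYP-D3(BJ)/def2-SVP in the gas phase, in free energy (low modes after Grimme, 1 atm), above the reactant at its lowest located minimum, with a barrier of 33.3 kcal/mol at ωB97M-V/def2-TZVP//B3LYP-D3(BJ)/def2-SVP in the gas phase, in free energy (low modes after Grimme, 1 M), above the reactant at its lowest located minimum beside it.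

Where does the count begin? The minimum at the reactant end of the path is a starting point of its own. The count from there gives a barrier of 35.1 kcal/mol at ωB97M-V/def2-TZVP//B3LYP-D3(BJ)/def2-SVP in the gas phase, in electronic energy, above the minimum at the reactant end of the path.

Last, consider where the step leads. The step has a 6.5 kcal/mol reaction energy at ωB97M-V/def2-TZVP//B3LYP-D3(BJ)/def2-SVP in the gas phase, in electronic energy, between the separate, relaxed molecules of the two sides. The blind forecast of -3.0 kcal/mol for the reaction energy in electronic energy between the separate, relaxed molecules of the two sides at ωB97M-V/def2-TZVP//B3LYP-D3(BJ)/def2-SVP in the gas phase turned out 9.5 kcal/mol too low. The path itself has a 0.6 kcal/mol reaction energy at ωB97M-V/def2-TZVP//B3LYP-D3(BJ)/def2-SVP in the gas phase, in electronic energy, between the minima at the two ends of the path. The same minima have a -5.5 kcal/mol reaction energy at B3LYP-D3(BJ)/def2-SVP in the gas phase, in electronic energy, between the minima at the two ends of the path.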